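What do the structures show before any energy is known? The diene `[CH2:7]=[CH:6]/[CH:3]=[CH:9]/C1CC1` has a cyclopropyl group on C9, one of its two ends, and its other end, C7, is a methylene end. Between them stand C3 and C6, which carry only hydrogen. The alkene `N#C/[CH:2]=[CH:8]\C#N` has one cyano group on C2 and one on C8, drawn on the same side of the double bond. Every atom that reacts is therefore either next to a cyano group, next to the cyclopropyl group, or part of the plain diene chain.

Which bonds have to change? The reaction is `C1CC1/[CH:9]=[CH:3]/[CH:6]=[CH2:7].N#C/[CH:2]=[CH:8]\C#N>>N#C[C@@H:2]1[CH2:7][CH:6]=[CH:3][C@H:9](C2CC2)[C@@H:8]1C#N`. C7-C2 is a new bond, and C9-C8 is a new bond. C6-C3 rises to a double bond, C7-C6 drops to a single bond, C3-C9 drops to a single bond, and C2-C8 drops to a single bond. The product ring has six atoms.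

Where, then, is the fork? The list of bonds is the same on both paths, and what separates them is a name. The endo path leads to `N#C[C@@H:8]1[C@H:2](C#N)[CH2:7][CH:6]=[CH:3][C@@H:9]1C1CC1` and the exo path leads to `N#C[C@@H:8]1[C@H:2](C#N)[CH2:7][CH:6]=[CH:3][C@H:9]1C1CC1`, two structures drawn with opposite configuration at C9.

What could be argued from the drawings alone? The forecaster reasoned that the slender cyano groups could overlap weakly with the pi bond growing between C3 and C6 on the endo path. It judged that this effect should be modest for cyano groups. The forecaster reasoned that the endo path should also bring the cyano group on C8 near the cyclopropyl group on C9. The forecaster thought that this contact should be mild, since cyclopropyl is compact and cyano is thin. The forecaster expected that the endo path would have the lower barrier, by a small gap.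

Unless something else is named, an energy here is an electronic energy at ωB97M-V/def2-TZVP on geometries from B3LYP-D3(BJ)/def2-SVP in the gas phase, and a barrier is counted from the separated molecules. On the sign of the gap, the blind forecast that the endo path would have the lower barrier holds: the barrier in electronic energy above the separated molecules at ωB97M-V/def2-TZVP//B3LYP-D3(BJ)/def2-SVP in the gas phase on the endo path, 14.7 kcal/mol, is lower than that on the exo path, 16.1 kcal/mol.

How wide is that gap in the calculation? The barrier in electronic energy above the separated molecules at ωB97M-V/def2-TZVP//B3LYP-D3(BJ)/def2-SVP in the gas phase of the endo path lies 1.4 kcal/mol below that of the exo path, and the endo path is favoured over the exo path, of the paths computed. The blind forecast of 1.2 kcal/mol for the gap by which the endo path would lie below the other, both barriers taken in electronic energy above the separated molecules at ωB97M-V/def2-TZVP//B3LYP-D3(BJ)/def2-SVP in the gas phase, came out 0.2 kcal/mol too small, which counts as a hit.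

A sceptic asks next about the method behind those heights. What do the two barriers come to at the level that supplied the geometries? The barrier in electronic energy above the separated molecules at B3LYP-D3(BJ)/def2-SVP in the gas phase on the exo path, 10.0 kcal/mol, and that on the endo path, 9.2 kcal/mol, are about the same.

Where does each path end? The reaction energy in electronic energy between the separate, relaxed molecules of the two sides at ωB97M-V/def2-TZVP//B3LYP-D3(BJ)/def2-SVP in the gas phase on the exo path, -48.3 kcal/mol, and that on the endo path, -48.2 kcal/mol, are about the same.

Now the saddle points themselves, each with a ring of six reacting atoms. What has to be known here is the length of the two forming contacts. In the calculation, the endo structure has C7-C2 at 2.15 Å and C9-C8 at 2.35 Å at the endo transition state. The optimised exo structure has C7-C2 at 2.10 Å and C9-C8 at 2.41 Å at the exo transition state.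

Lengths are one measure and bond orders are another: the bond orders are of Wiberg's kind, in the IAO basis, at B3LYP-D3(BJ)/def2-SVP. How far have the forming bonds come by that measure? The mean share of their change in bond order that the two forming bonds have made at the exo transition state, 37%, and that at the endo transition state, 35%, are about the same, and the transition state is early in both paths. Each saddle point also carries one figure for the pair of forming bonds, namely a synchronicity of 0.86 at the endo transition state and a synchronicity of 0.81 at the exo transition state.

What differs between the two structures, contact by contact? C7-C2 at the endo transition state, 2.15 Å, is longer than that bond at the exo transition state, 2.10 Å. C9-C8 at the exo transition state, 2.41 Å, is longer than that bond at the endo transition state, 2.35 Å.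

Does the C9-C8 distance at the transition state go along with the barrier here?

In this pair the lower barrier in electronic energy above the separated molecules at ωB97M-V/def2-TZVP//B3LYP-D3(BJ)/def2-SVP in the gas phase goes with the shorter C9-C8 distance at the transition state.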